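Here is today's step, so read it slowly with me: `C[C:3]([CH:5]=[CH2:7])=[CH2:9].c1cncc(C[CH:1]=[O:8])c1>>C[C:3]1=[CH:5][CH2:7][O:8][C@H:1](Cc2cccnc2)[CH2:9]1`. On seeing these structures, the forecaster thought at once that the carbonyl group C1-O8 would be poorly activated, with no catalyst present and only an alkyl substituent on C1. As drawn, from left to right, this step is a hetero-Diels-Alder reaction of a diene with a heterodienophile. Partner A is `[CH2:7]=[CH:5][C:3](=[CH2:9])C`, which bears C3, C5, C7 and C9, and partner B is `[O:8]=[CH:1]Cc1cccnc1`, which bears C1 and O8.

Which bonds must change? Two new bonds form, C9-C1 and C7-O8. C3-C5 rises to a double bond, while C9-C3, C5-C7 and C1-O8 each drops to a single bond. The product ring has six atoms: C1, C9, C3, C5, C7 and O8.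

What would you say about the two new bonds at the saddle point? The forecaster reasoned that the methyl group on C3 would raise the diene's occupied orbital and put its largest coefficient on C9. It argued that C9 should then attack the electrophilic carbon C1. The forecaster expected C9-C1 to be considerably further along than C7-O8. Oxygen should feel only a weak pull from C7, a terminal carbon expected to carry little positive charge. C7-O8 should therefore stay noticeably longer at the transition state. And the height of the climb? The forecaster reasoned from that poorly activated carbonyl group to its barrier, and it assumed a functional that would give firm barriers. The forecaster pictured a diene still fairly flat at the transition state. It concluded that this transition state would be central.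

Turn now to the calculation, and start with the carbon-carbon bond. The optimised structure has C9-C1 measuring 2.02 Å at the transition state, and the forecast of 2.05 Å for C9-C1 is 0.03 Å longer than the calculated value and counts as a hit. At the oxygen end the saddle point shows C7-O8 measuring 2.08 Å. The forecast of 2.35 Å for C7-O8 is 0.27 Å longer than the calculated value. For a yardstick, take the finished ring, with C9-C1 measuring 1.53 Å at the product end of the path and C7-O8 measuring 1.41 Å.

How far have these bonds come? For that you need a convention: the charges are IAO charges and the bond orders are of Wiberg's kind, in the IAO basis, at B3LYP-D3(BJ)/def2-SVP. The computed structure holds C9-C1 with a bond order of 0.48 at the transition state and C7-O8 with a bond order of 0.33. On average the two forming bonds stand at 41% of their change in bond order, and the calculation adds a synchronicity of 0.82 at the transition state. Look next at the carbon chain of partner A, where the saddle point carries C3-C5 with a bond order of 1.37 at the transition state, C5-C7 with a bond order of 1.51 and C9-C3 with a bond order of 1.38. The carbonyl group stands at C1-O8 with a bond order of 1.43. What shape does the path take? The path has a single stage. And the character of the saddle point: the blind forecast that the transition state would be central holds: this is a central transition state.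

What passes between the two molecules on the way up? Partner A has given up 0.22 e of charge at the transition state, and partner B has taken up 0.22 e of charge at the transition state. Which frontier pair lies closer? The gap from the HOMO of partner A to the LUMO of partner B at B3LYP-D3(BJ)/def2-SVP, 5.1 eV, is smaller than the gap from the HOMO of partner B to the LUMO of partner A at B3LYP-D3(BJ)/def2-SVP, 6.3 eV.

Now for the energies. Unless the sentence names something else, read every energy as electronic energy with zero-point energy at ωB97X-D/def2-SVP on geometries from B3LYP-D3(BJ)/def2-SVP in the gas phase and every barrier as measured from the separated molecules. Over the whole step the calculation gives a reaction energy that comes to -30.4 kcal/mol between the separate, relaxed molecules of the two sides, in electronic energy with zero-point energy at ωB97X-D/def2-SVP//B3LYP-D3(BJ)/def2-SVP in the gas phase. Does the medium move the climb? At B3LYP-D3(BJ)/def2-SVP, in electronic energy, the SMD (solvation model based on density) continuum model of acetonitrile in place of the gas phase moves the barrier, counted from the separated molecules, by 0.8 kcal/mol: the two values count as about the same. How high is the climb, then? With the saddle point and the minima on both sides kept as optimised at B3LYP-D3(BJ)/def2-SVP, the barrier in electronic energy with zero-point energy above the separated molecules in the gas phase comes to 19.9 kcal/mol at B3LYP-D3(BJ)/def2-SVP, 26.1 kcal/mol at M06-2X/def2-TZVP, 17.7 kcal/mol at PBE0-D3(BJ)/def2-SVP, 26.9 kcal/mol at ωB97X-D/def2-TZVP and 23.0 kcal/mol at ωB97X-D/def2-SVP. The blind forecast of 27.5 kcal/mol for the barrier in electronic energy with zero-point energy above the separated molecules at ωB97X-D/def2-SVP//B3LYP-D3(BJ)/def2-SVP in the gas phase lies 4.5 kcal/mol over the calculated value.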